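`Br[C:1]#[N+:8][O-:9].C=CC(=O)[CH:6]=[CH2:7]`

Five atoms carry the whole change at the saddle point: C1, N8 and O9 of the bromonitrile oxide `[O-][N+]#CBr`, and C6 and C7 of one vinyl group of the dienone `C=CC(=O)C=C`. With labels the step reads `Br[C:1]#[N+:8][O-:9].C=CC(=O)[CH:6]=[CH2:7]>>C=CC(=O)[C@@H:6]1[C:1](Br)=[N:8][O:9][CH2:7]1`. Two new bonds appear. C1-C6 forms between the bromine-bearing carbon and the vinyl carbon next to the carbonyl group. O9-C7 forms between the oxide oxygen and the methylene end. As drawn, C1-N8 drops to a double bond and C6-C7 drops to a single bond. The second vinyl group and the carbonyl group are carried through untouched into the product `C=CC(=O)[C@H:6]1[CH2:7][O:9][N:8]=[C:1]1Br`, where the bromine still stands on C1 and the acyl group on C6. In the transition state the carbonyl group is s-cis to the reacting C6-C7 double bond.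

The saddle point and the minima on both sides were optimised at B3LYP-D3(BJ)/def2-SVP in the gas phase. The other levels are single points on those geometries. What a chemist wants to know is plain. How high is the barrier of this step? By how much does the number differ when another level is named beside it? What does the dispersion term contribute?

A convention is needed for the energies: barriers are counted from the separated molecules; unless something else is named they are given in electronic energy, in the gas phase, at B3LYP-D3(BJ)/def2-SVP.

The dispersion term comes up as the opening comparison, with basis set and functional kept: at B3LYP-D3(BJ)/def2-SVP, in electronic energy, the D3(BJ) dispersion term lowers the barrier, counted from the separated molecules, by 7.3 kcal/mol. Next comes a level with another name and another basis set: set against B3LYP-D3(BJ)/def2-SVP, M06-2X/def2-TZVP//B3LYP-D3(BJ)/def2-SVP raises the barrier, counted from the separated molecules, by 7.7 kcal/mol, both in electronic energy in the gas phase. For the remaining level, set against B3LYP-D3(BJ)/def2-SVP, PBE0-D3(BJ)/def2-TZVP//B3LYP-D3(BJ)/def2-SVP raises the barrier, counted from the separated molecules, by 2.0 kcal/mol, both in electronic energy in the gas phase.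

Now the barriers themselves, in the same order. At the geometry's own level the calculation finds a barrier in electronic energy above the separated molecules at B3LYP-D3(BJ)/def2-SVP in the gas phase that comes to 3.8 kcal/mol. With the dispersion term left off there is a barrier in electronic energy above the separated molecules at B3LYP/def2-SVP//B3LYP-D3(BJ)/def2-SVP in the gas phase that comes to 11.1 kcal/mol. The third entry is a barrier in electronic energy above the separated molecules at M06-2X/def2-TZVP//B3LYP-D3(BJ)/def2-SVP in the gas phase that comes to 11.5 kcal/mol. The fourth is a barrier in electronic energy above the separated molecules at PBE0-D3(BJ)/def2-TZVP//B3LYP-D3(BJ)/def2-SVP in the gas phase that comes to 5.8 kcal/mol.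

What does closing the ring give back, counted between the separate molecules of the two sides? The computed answer at the geometry's own level is a -47.9 kcal/mol reaction energy in electronic energy between the separate, relaxed molecules of the two sides at B3LYP-D3(BJ)/def2-SVP in the gas phase. Leaving the dispersion term off gives a -41.0 kcal/mol reaction energy in electronic energy between the separate, relaxed molecules of the two sides at B3LYP/def2-SVP//B3LYP-D3(BJ)/def2-SVP in the gas phase. Then comes a -51.2 kcal/mol reaction energy in electronic energy between the separate, relaxed molecules of the two sides at M06-2X/def2-TZVP//B3LYP-D3(BJ)/def2-SVP in the gas phase. The series closes with a -52.8 kcal/mol reaction energy in electronic energy between the separate, relaxed molecules of the two sides at PBE0-D3(BJ)/def2-TZVP//B3LYP-D3(BJ)/def2-SVP in the gas phase.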